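How high is the barrier of this step, given that one saddle point can carry several numbers?

Take the step as drawn: `Br/[CH:8]=[CH:9]/[CH:3]=[CH2:2].CC[C:4](C=O)=[CH2:5]>>CC[C@@:4]1(C=O)[C@H:8](Br)[CH:9]=[CH:3][CH2:2][CH2:5]1`. C8 carries the bromine and stands at one end of the chain C8, C9, C3, C2, whose other end, C2, is a bare methylene end. On the other partner, C4 carries a formyl group and an ethyl group, and C5 is a methylene end. C2-C5 and C8-C4 form, so a six-membered ring closes. C3-C9 rises to a double bond, while C2-C3, C9-C8 and C5-C4 each drop to a single bond.

The step drawn here, read from left to right, is a Diels-Alder reaction.

The forecaster reasoned that the formyl group would speed the step and that the bromine would add little. It reasoned that a quaternary centre beside the bromine would slow the step considerably. The forecaster expected a strongly exothermic step that would trade two pi bonds for two sigma bonds. It reasoned that the new quaternary centre and the lost conjugation would weaken that release somewhat.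

Now for the numbers. Unless something else is named, an energy here is an electronic energy at ωB97M-V/def2-TZVP on geometries from B3LYP-D3(BJ)/def2-SVP in the gas phase and a barrier is counted from the separated molecules. The calculation gives a barrier of 18.0 kcal/mol at ωB97M-V/def2-TZVP//B3LYP-D3(BJ)/def2-SVP in the gas phase, in electronic energy, above the separated molecules. The blind forecast of 22.5 kcal/mol for the barrier in electronic energy above the separated molecules at ωB97M-V/def2-TZVP//B3LYP-D3(BJ)/def2-SVP in the gas phase proved 4.5 kcal/mol too high.

That bare figure is the bottom rung of a ladder. The next rung is a barrier of 19.8 kcal/mol at ωB97M-V/def2-TZVP//B3LYP-D3(BJ)/def2-SVP in the gas phase, in electronic energy with zero-point energy, above the separated molecules. Above it stands a barrier of 19.0 kcal/mol at ωB97M-V/def2-TZVP//B3LYP-D3(BJ)/def2-SVP in the gas phase, in enthalpy, above the separated molecules. The free-energy rung brings a barrier of 33.2 kcal/mol at ωB97M-V/def2-TZVP//B3LYP-D3(BJ)/def2-SVP in the gas phase, in free energy (harmonic, 1 atm), above the separated molecules. The low-mode treatment then yields a barrier of 33.8 kcal/mol at ωB97M-V/def2-TZVP//B3LYP-D3(BJ)/def2-SVP in the gas phase, in free energy (low modes after Grimme, 1 atm), above the separated molecules.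

A standard state is the reference to which a species' free energy is referred, a pressure for a gas or a molar concentration for a dissolved species. On the molar reference, the saddle point has a barrier of 31.3 kcal/mol at ωB97M-V/def2-TZVP//B3LYP-D3(BJ)/def2-SVP in the gas phase, in free energy (harmonic, 1 M), above the separated molecules. The low-mode version of it is a barrier of 32.0 kcal/mol at ωB97M-V/def2-TZVP//B3LYP-D3(BJ)/def2-SVP in the gas phase, in free energy (low modes after Grimme, 1 M), above the separated molecules.

So far the count has run from the two partners apart. They also form a complex, which offers a second starting point. From that zero, the calculation has a barrier of 17.2 kcal/mol at ωB97M-V/def2-TZVP//B3LYP-D3(BJ)/def2-SVP in the gas phase, in electronic energy, above the complex of the two partners. The same zero carries a barrier of 21.9 kcal/mol at ωB97M-V/def2-TZVP//B3LYP-D3(BJ)/def2-SVP in the gas phase, in free energy (harmonic, 1 M), above the complex of the two partners.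

Where does the step lead? The path has a reaction energy of -43.3 kcal/mol at ωB97M-V/def2-TZVP//B3LYP-D3(BJ)/def2-SVP in the gas phase, in electronic energy, between the minima at the two ends of the path. The step has a reaction energy of -44.4 kcal/mol at ωB97M-V/def2-TZVP//B3LYP-D3(BJ)/def2-SVP in the gas phase, in electronic energy, between the separate, relaxed molecules of the two sides. The blind forecast of -36.0 kcal/mol for the reaction energy in electronic energy between the separate, relaxed molecules of the two sides at ωB97M-V/def2-TZVP//B3LYP-D3(BJ)/def2-SVP in the gas phase proved 8.4 kcal/mol too high.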